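`COC(OC)[C:1](/[CH:3]=[N:4]/C)=[C:5](C)[CH3:6]>>COC(OC)/[C:1](=[CH:3]/[NH:4]C)[C:5](C)=[CH2:6]`

`C/[N:4]=[CH:3]/[C:1](C1CCC1)=[C:5](C)[CH3:6]>>C[NH:4]/[CH:3]=[C:1](/C1CCC1)[C:5](C)=[CH2:6]`

Read from left to right, both reactions drawn here are of one class: each is a [1,5] sigmatropic shift of hydrogen from a methyl group, cis to the imine carbon and facing the lone pair of nitrogen, to the nitrogen of a 1-azadiene, giving a dienamine.

What stays the same in both reactions is the working part of the molecule. In the dimethoxymethyl member and the cyclobutyl member alike, N4 carries a methyl group and is double-bonded to C3, C3 is joined to C1, and C1 is double-bonded to C5. C5 carries two methyl groups, and one of them, C6, bears the hydrogen H6 that moves.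

The bond changes are shared as well. The N-H bond H6-N4 forms and the H6-C6 bond breaks. C6-C5 rises to a double bond, and so does C1-C3. C5-C1 drops to a single bond, and so does C3-N4.

The one group that is changed sits on C1. In the dimethoxymethyl member it is a carbon bearing two methoxy groups and one hydrogen; in the cyclobutyl member it is a four-membered carbon ring, joined through one ring carbon. C1 is the middle atom of the chain C6-C5-C1-C3-N4, and the atoms that exchange H6 are the ends of that chain. The link from C1 to the group is drawn single on both sides.

In each product, N4 bears the former H6 and its methyl group, C3 is double-bonded to C1, and C5 carries a methyl group and the methylene end C6.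

One set of geometries, from the gas phase, serves both media; the two barriers have the same kind of zero: the reactant at its lowest located minimum; electronic energy and the level B3LYP-D3(BJ)/def2-SVP apply to every barrier here; no lower barrier is named where the two lie within 1.0 kcal/mol.

In the gas phase one finds a barrier of 24.2 kcal/mol for the dimethoxymethyl member and of 23.8 kcal/mol for the cyclobutyl member; with 0.4 kcal/mol between the two, the barriers are too close to call.

For the dimethoxymethyl member the barrier in a conductor-like polarizable continuum model of toluene is 25.0 kcal/mol, for the cyclobutyl member it is 23.9 kcal/mol; the gap is 1.1 kcal/mol, and the lower barrier is the cyclobutyl member's.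

Between the gas phase and the conductor-like model of toluene the two barriers move by +0.8 kcal/mol (the dimethoxymethyl member) and +0.1 kcal/mol (the cyclobutyl member); the gap between the two, counted as the cyclobutyl member's barrier less the dimethoxymethyl member's, changes from -0.4 kcal/mol to -1.1 kcal/mol, by 0.7 kcal/mol.

Taking the counted pairs of the class together, 163 pairs of 135 reactions, the same change of medium moves a barrier by 0.2 kcal/mol in the median and a pair's gap by 0.2 kcal/mol, sizes without sign; eight of ten gaps move by 0.6 kcal/mol or less; where the gap is called in the gas phase, in 91 pairs, the order holds in the conductor-like model of toluene in 86, turns in none and is too close to call in 5; the class's count takes in this pair too.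

With a further pair of the class in view, the gap in the gas phase carries over to the conductor-like model of toluene as it is, within 0.6 kcal/mol in eight cases of ten; a barrier's own median move, 0.2 kcal/mol, does not exceed a gap's 0.2 kcal/mol; the 0.6 kcal/mol comes from the spread of the gaps' moves and says nothing of the error of the continuum model.

The gap of this pair moves by 0.7 kcal/mol, which lies beyond the 0.6 kcal/mol that covers eight cases of ten; and an order that cannot be called in the gas phase is called in the conductor-like model of toluene: the lower barrier is the cyclobutyl member's.

How often such an estimate holds was counted on some computed cases of the class; for further cases it may hold less often.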